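Student: What happens along the path of `Clc1ccccc1[C:3]#[N+:5][S-:9].C[C:6]#[C:7]Br>>C[c:6]1[s:9][n:5][c:3](-c2ccccc2Cl)[c:7]1Br`, and how high is the barrier?

Tutor: Let us begin with the drawing and read it atom by atom. The left-hand molecule is `Clc1ccccc1[C:3]#[N+:5][S-:9]`. Its C3 carries a chlorophenyl group, with the chlorine on the ring carbon next door to the one bonded to C3. C3 is joined by a triple bond to N5, N5 bears a formal plus charge, and S9, bonded to N5 alone, bears a formal minus charge. The other molecule is `C[C:6]#[C:7]Br`. Here C6 carries a methyl group, C7 carries a bromine, and a triple bond joins the two. Now the right-hand side, `C[c:6]1[s:9][n:5][c:3](-c2ccccc2Cl)[c:7]1Br`. Read round its new ring from S9: N5, C3, C7, C6, and back to S9. That ring, as drawn, has five atoms. Two bonds form, C3-C7 and S9-C6. The chlorophenyl group stays on C3, the bromine stays on C7 and the methyl group stays on C6. The carbon with the bromine stands beside the carbon with the chlorophenyl group, and the carbon with the methyl group stands beside the sulfur. C3-N5 and C7-C6 both remain as bonds of the ring.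

The step drawn here, read from left to right, is a 1,3-dipolar cycloaddition of a nitrile sulfide to an alkyne.

Three things are open for us: the height of the barrier, the place of the transition state on the path, and how the two new bonds stand to each other. Energies are given in electronic energy at B3LYP-D3(BJ)/def2-SVP in the gas phase, unless something else is named, and a barrier is counted from the complex of the two partners. The bond orders are of Wiberg's kind, in the IAO basis.

How high is the barrier? The calculation finds a barrier in electronic energy above the complex of the two partners at B3LYP-D3(BJ)/def2-SVP in the gas phase that comes to 17.6 kcal/mol. Beside it stands a barrier in electronic energy above the complex of the two partners at ωB97M-V/def2-TZVP//B3LYP-D3(BJ)/def2-SVP in the gas phase that comes to 18.9 kcal/mol.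

Where on the path does the transition state lie? The transition state lies at 22% of the stretch of the path in which the bonds change, and judged by how far the bond changes have come, the transition state is early.

Now look at the pair C3 and C7 and the pair S9 and C6. 25% into the stretch of the path in which the bonds change, the electronic energy at B3LYP-D3(BJ)/def2-SVP in the gas phase stands at 17.5 kcal/mol above the complex of the two partners; C3-C7 is 2.31 Å long (bond order 0.25), S9-C6 is 2.70 Å long (0.25).

Do the two new bonds change together or one after the other? S9-C6 and C3-C7 are about equally far along at the transition state, and along the path the bonds change in one stage. And where on the stretch is each of them half changed? C3-C7 is half changed at 45% of the stretch of the path in which the bonds change, and S9-C6 is half changed at 49% of that stretch.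

Back to C3-C7 and S9-C6. 97% into the stretch of the path in which the bonds change, the electronic energy at B3LYP-D3(BJ)/def2-SVP in the gas phase stands at 56.4 kcal/mol below the complex of the two partners; C3-C7 is 1.48 Å long (bond order 1.16), S9-C6 is 1.89 Å long (1.07). The point at 97% of that stretch is not the path's end: its energy stands 15.1 kcal/mol above the minimum at the product end of the path. The step comes with a -71.5 kcal/mol reaction energy in electronic energy between the minima at the two ends of the path at B3LYP-D3(BJ)/def2-SVP in the gas phase. On the same geometries the more reliable ωB97M-V/def2-TZVP gives this step a reaction energy of -82.3 kcal/mol.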